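We start with what the forecaster has on the table: the structures, the bonds that change, the level, the medium and the question. It has no number of the calculation, and neither do we for the moment. So let us write the step on the board as it stands: `Cl[C:5]1=[CH:9]C[CH:7]=[CH:8]1.C/[N:3]=[CH:1]/c1cccc(C#N)c1>>C[N:3]1[C@@H:9]2C[C@@H:7]([CH:8]=[C:5]2Cl)[C@@H:1]1c1cccc(C#N)c1`.

The step drawn here, read from left to right, is a hetero-Diels-Alder reaction of a diene with a heterodienophile.

Partner A is `Cl[C:5]1=[CH:9]C[CH:7]=[CH:8]1`, which bears C5, C7, C8 and C9, and partner B is `C/[N:3]=[CH:1]/c1cccc(C#N)c1`, which bears C1 and N3.

Let us read the drawing slowly. C5 carries the chlorine, and a methylene carbon sits between C9 and C7 in the five-membered ring. N3 carries a methyl group, and C1 carries an aryl ring with a cyano group on it. C7-C1 forms, and C9-N3 forms. C8-C5 rises to a double bond. C7-C8 drops to a single bond, C5-C9 drops to a single bond, and C1-N3 drops to a single bond too. In the product the methylene carbon is a one-atom bridge between C9 and C7, while C5 and C8 make up one two-atom bridge and N3 and C1 make up another.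

Now the forecaster's line of thought. The forecaster reasoned that the methyl group on N3 would donate mildly and that the cyano group would make C1 more electrophilic. It argued that partner B would be neutral and only weakly activated. The forecaster expected the end of the diene at C7 to attack C1 as the main interaction. It thought that N3 would be the less electrophilic end of partner B. C7-C1 should then be the shorter of the two bonds at the transition state, and C9-N3 should be the longer. The forecaster judged that the weak activation would push the barrier up, and it reasoned that the intrinsic reactivity of partner A would keep the barrier from being extreme. The forecaster concluded that the transition state would be central, with overall bond formation about midway.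

We turn to the calculation and walk along the path. The path has a single stage.

How high is the climb to its saddle point? Here the level is ωB97M-V/def2-TZVP//B3LYP-D3(BJ)/def2-SVP in the gas phase, energies are told in electronic energy and a barrier is measured from the separated molecules, save where something else is named. In the calculation, one set of structures, the saddle point and the minima on both sides as optimised at B3LYP-D3(BJ)/def2-SVP, gives a barrier in electronic energy above the separated molecules in the gas phase of 16.9 kcal/mol at B3LYP-D3(BJ)/def2-SVP, 18.6 kcal/mol at M06-2X/6-31G(d), 22.9 kcal/mol at ωB97X-D/6-311+G(d,p), 25.1 kcal/mol at ωB97X-D/def2-TZVP and 22.6 kcal/mol at ωB97M-V/def2-TZVP. The blind forecast of 26.0 kcal/mol for the barrier in electronic energy above the separated molecules at ωB97M-V/def2-TZVP//B3LYP-D3(BJ)/def2-SVP in the gas phase lies 3.4 kcal/mol over the calculated value.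

Next we surround the molecules with a continuum. Going from the gas phase to the SMD (solvation model based on density) continuum model of acetonitrile at B3LYP-D3(BJ)/def2-SVP, in electronic energy, raises the barrier, counted from the separated molecules, by 2.3 kcal/mol. Going from the gas phase to the SMD (solvation model based on density) continuum model of toluene at B3LYP-D3(BJ)/def2-SVP, in electronic energy, raises the barrier, counted from the separated molecules, by 1.9 kcal/mol.

Back in the gas phase, we look at the two ends of the step. Between them the calculation places a -18.5 kcal/mol reaction energy in electronic energy between the separate, relaxed molecules of the two sides at ωB97M-V/def2-TZVP//B3LYP-D3(BJ)/def2-SVP in the gas phase.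

Now we split the climb into its parts, one for each partner and one for what passes between them. The 21.9 kcal/mol of electronic energy to distort partner A, the 15.0 kcal/mol of electronic energy to distort partner B and the electronic interaction energy of -20.0 kcal/mol between them add up to the barrier of 16.9 kcal/mol in electronic energy above the separated molecules at B3LYP-D3(BJ)/def2-SVP in the gas phase.

Let us draw the saddle point itself. The reacting atoms form a ring of six atoms there, on the exo path. For the carbon-carbon bond on the board we have C7-C1 measuring 1.58 Å at the product end of the path and C7-C1 measuring 2.24 Å at the transition state. The forecast of 2.15 Å for C7-C1 is 0.09 Å shorter than the calculated value and counts as a hit.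

For the carbon-nitrogen bond, the optimised structures have C9-N3 measuring 1.48 Å at the product end of the path and C9-N3 measuring 1.98 Å at the transition state. The forecast of 2.50 Å for C9-N3 is 0.52 Å longer than the calculated value. The guess that C7-C1 would be the shorter forming bond at the transition state does not hold: C9-N3 is the shorter.

That leaves the look of the saddle point, and for this we need bond orders. The bond orders are of Wiberg's kind, in the IAO basis and the charges are IAO charges, at B3LYP-D3(BJ)/def2-SVP. Around the ring of partner A we find a bond order of 1.40 for C8-C5 at the transition state, a bond order of 1.42 for C7-C8 and a bond order of 1.31 for C5-C9. Partner B shows a bond order of 1.41 for C1-N3. The two new bonds stand at a bond order of 0.37 for C7-C1 and a bond order of 0.47 for C9-N3. Measured against the whole path, C7-C1 has made 39% of its change in bond order, and C9-N3 has made 49% of its change in bond order. We write beside them a synchronicity of 0.89 at the transition state. On the board, the two forming bonds have made 44% of their change in bond order on average at the transition state. The blind forecast that the transition state would be central holds: the saddle point is central.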